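Which bonds have to be made and broken, between which labelled atoms, in `N#C[C:3]([CH:2]=[CH2:5])=[CH2:4].C[C:6](c1ccccc1)=[S:7]>>C[C@:6]1(c2ccccc2)[CH2:4][C:3](C#N)=[CH:2][CH2:5][S:7]1`? C4-C6 and C5-S7 are the two bonds to be made, and the bond that gives up its double character is C6-S7, which drops to a single bond. As drawn, from left to right, this step is a hetero-Diels-Alder reaction of a diene with a thiocarbonyl compound. The diene is `[CH2:5]=[CH:2][C:3](=[CH2:4])C#N`, a chain of four carbons, C4, C3, C2 and C5, with double bonds drawn between C4 and C3 and between C2 and C5. Its two ends, C4 and C5, are methylene ends. The inner carbon C3 bears the cyano group, and the inner carbon C2 bears one hydrogen. The thiocarbonyl compound is `C[C:6](=[S:7])c1ccccc1`, in which C6 carries a methyl group and a phenyl group and is double-bonded to S7. The product is the one molecule `C[C@:6]1(c2ccccc2)[CH2:4][C:3](C#N)=[CH:2][CH2:5][S:7]1`, a six-membered ring of one sulfur atom and five carbon atoms, running S7, C6, C4, C3, C2, C5 and back to S7. The methylene end beside the cyano-bearing carbon is the one that bonds to C6, and the other methylene end bonds to sulfur. C4-C3 drops to a single bond, C2-C5 drops to a single bond, and C3-C2 rises to a double bond, the one double bond of the ring. In the product C6 has four single bonds, to the methyl group, the phenyl group, C4 and S7, and is drawn with one defined configuration. S7 has two single bonds, to C5 and C6, and carries no formal charge. The geometries come from B3LYP-D3(BJ)/def2-SVP and stay the same at both levels; by reaction energy is meant the difference between the separate, relaxed molecules of the two sides; the comparison is of electronic energies in the gas phase. This step's reaction energy reads -25.5 kcal/mol at B3LYP/def2-SVP and -37.0 kcal/mol at B3LYP-D3(BJ)/def2-SVP; the shift is -11.5 kcal/mol. In this class, with 160 steps counted, shifts run from -14.2 kcal/mol to -7.9 kcal/mol in eight cases of ten, with a median of -11.5 kcal/mol; this step is among those counted and lies inside that span. Given a further step of the class, take 11.5 kcal/mol off the value at B3LYP/def2-SVP, and the result estimates that step's reaction energy at B3LYP-D3(BJ)/def2-SVP, with a margin of 3.6 kcal/mol, that span's farthest reach from its median; such a margin covers the move from one level to the other and says nothing of the error left at the second. On this step -25.5 kcal/mol less 11.5 kcal/mol gives -37.0 kcal/mol, which is the value computed at B3LYP-D3(BJ)/def2-SVP to the tenth; if the 11.5 kcal/mol is left out, the gap comes to 11.5 kcal/mol.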